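`CCC[N-:5]/[N+:2](C)=[N:8]/C.FC(F)(F)[C:6]#[CH:9]`

We have two new bonds to make, N8-C6 and N5-C9, and they close a ring of five atoms: N5, N2, N8, C6 and C9. On the way, N8-N2 drops to a single bond, and the triple bond C6-C9 drops to a double bond. Let us write the step out for the propyl member, `CCC[N-:5]/[N+:2](C)=[N:8]/C.FC(F)(F)[C:6]#[CH:9]>>CCC[N:5]1[N:2](C)[N:8](C)[C:6](C(F)(F)F)=[CH:9]1`, and beside it for the phenyl member, `C/[N:8]=[N+:2](\C)[N-:5]c1ccccc1.FC(F)(F)[C:6]#[CH:9]>>C[N:8]1[N:2](C)[N:5](c2ccccc2)[CH:9]=[C:6]1C(F)(F)F`. The partner is `[CH:9]#[C:6]C(F)(F)F` in both, with its trifluoromethyl group on C6. N2 and N8 carry a methyl group each in both members. The one thing we change is the group on N5: propyl in `CCC[N-]/[N+](C)=N/C`, phenyl in `C/N=[N+](\C)[N-]c1ccccc1`. That group sits directly on a reacting atom, the nitrogen that takes on the new bond to C9.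

What do we want to ask? How high is the barrier in each member? How far along are N5-C9 and N8-C6 at the saddle point, and how evenly do they form? What charge sits on N8, two bonds away from N5? Where does the step end?

Before any number, we fix our convention: what follows is electronic energy at ωB97M-V/def2-TZVP on geometries from B3LYP-D3(BJ)/def2-SVP in the gas phase wherever nothing else is named, with each barrier counted from the separated molecules. The barrier comes first. In the calculation, from the phenyl member to the propyl member the barrier in electronic energy above the separated molecules at ωB97M-V/def2-TZVP//B3LYP-D3(BJ)/def2-SVP in the gas phase goes up by 1.6 kcal/mol, from 10.4 kcal/mol to 12.0 kcal/mol.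

Now we turn to the transition states, with one more convention for the bookkeeping: charges are IAO charges and bond orders are Wiberg bond orders in the IAO basis, at B3LYP-D3(BJ)/def2-SVP. Where on the path do we stand? The transition state is early in both members. We start at N5-C9, the bond on the atom with the changed group, and take N8-C6 beside it. At the transition state of the phenyl member, N8-C6 and N5-C9 are about equally far along. How evenly do the bonds change in each member? The synchronicity at the transition state of the propyl member, 0.93, is smaller than that at the transition state of the phenyl member, 0.99.

We then ask about the mean progress of the new bonds and about the charges on the reacting atoms. The two members are about the same in the mean share of their change in bond order that the two forming bonds have made, the charge on N5, the charge on C6 and the charge on C9, all at the transition state. The atom left over is N8. The charge on N8 at the transition state of the propyl member, -0.24 e, is more negative than that at the transition state of the phenyl member, -0.21 e.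

Where does the step end, once the ring is closed? The reaction energy in electronic energy between the separate, relaxed molecules of the two sides at ωB97M-V/def2-TZVP//B3LYP-D3(BJ)/def2-SVP in the gas phase for the phenyl member, -64.0 kcal/mol, is lower than that for the propyl member, -60.2 kcal/mol.

One more view of the two barriers remains. The barrier in electronic energy above the separated molecules at B3LYP-D3(BJ)/def2-SVP in the gas phase for the phenyl member, 6.7 kcal/mol, and that for the propyl member, 7.0 kcal/mol, are about the same.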